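Two bonds are at stake in `COC(OC)/[CH:2]=[CH:9]/[CH2:8][SiH:5](C)C>>COC(OC)[C@H:2]([CH:9]=[CH2:8])[SiH:5](C)C`: Si5-C2 has to form and Si5-C8 has to break. The step drawn here, read from left to right, is a 1,3-silyl shift of an allylsilane. Read the two structures atom by atom before trusting that name. Si5 carries two methyl groups and a hydrogen on both sides of the arrow, and those three substituents stay where they are; only its fourth partner changes. On the left that partner is C8, a methylene carbon at the end of the chain C2, C9, C8. On the right it is C2, the carbon that also bears the carbon with the two methoxy groups. Nothing happens to that carbon or to its methoxy groups in the drawing. The double bond changes place as well: on the left it joins C2 and C9, on the right C9 and C8. So C8-C9 rises to a double bond and C9-C2 drops to a single bond, and C8 ends up as a terminal methylene. Si5 therefore has to travel from one end of that three-carbon chain to the other, with C9 between the two carbons it binds. C9 stays bonded to C2 and to C8 on both sides of the arrow, and no bond from Si5 to C9 is drawn on either side.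

The drawing shows two ends and nothing between them, and every claim about the middle needs a calculation. Two conventions apply to all that comes. Unless something else is named, an energy here is an electronic energy at B3LYP-D3(BJ)/def2-SVP in the gas phase, and a barrier is counted from the minimum at the reactant end of the path. Bond orders are Wiberg bond orders in the IAO basis. The path runs in one stage.

Where, then, does the transition state lie? The transition state comes at 54% of the stretch of the path in which the bonds change. How long are Si5-C2 and Si5-C8 at that point, and what bond order does each keep? In the calculation, 54% into the stretch of the path in which the bonds change, the electronic energy at B3LYP-D3(BJ)/def2-SVP in the gas phase stands at 49.3 kcal/mol above the minimum at the reactant end of the path; Si5-C2 is 2.36 Å long (bond order 0.25), Si5-C8 is 2.37 Å long (0.24). How far have the bond changes come there, taken over the whole set? Judged by how far the bond changes have come at the transition state, 52% on average (under 40% early, over 60% late), the transition state is central; the per cent of the stretch says where it lies on the way, which is another measure. And what does it cost to reach that summit? The climb comes out as a 49.3 kcal/mol barrier in electronic energy above the minimum at the reactant end of the path at B3LYP-D3(BJ)/def2-SVP in the gas phase, beside a 47.3 kcal/mol barrier in electronic energy above the minimum at the reactant end of the path at ωB97M-V/def2-TZVP//B3LYP-D3(BJ)/def2-SVP in the gas phase.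

What is left of Si5-C8 further along, and what has Si5-C2 become? 97% into the stretch of the path in which the bonds change, the electronic energy at B3LYP-D3(BJ)/def2-SVP in the gas phase stands at 28.1 kcal/mol above the minimum at the reactant end of the path; Si5-C2 is 2.00 Å long (bond order 0.74), Si5-C8 is 2.80 Å long (0.04). The point at 97% of that stretch is not the path's end: its energy stands 28.4 kcal/mol above the minimum at the product end of the path. The calculation gives a reaction energy in electronic energy between the minima at the two ends of the path at B3LYP-D3(BJ)/def2-SVP in the gas phase that comes to -0.3 kcal/mol.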